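Notes to self on one saddle point at several levels. The step as drawn: `C/[N:8]=[C:2](\C1CC1)[CH-:9][N+:7]#[C:5]c1cccc(Cl)c1>>C[n:8]1[c:2](C2CC2)[cH:9][n:7][c:5]1-c1cccc(Cl)c1`. On the left, N8 carries a methyl group and is double-bonded to C2. C2 carries the cyclopropyl group and is also bonded to C9, the carbon with one hydrogen and the formal negative charge. C9 is bonded to N7, the formally positive nitrogen, and N7 is triple-bonded to C5, which carries the chlorophenyl ring. The step drawn here, read from left to right, is a ring closure of a C-imidoyl nitrile ylide to an imidazole. The one new bond is C5-N8, so a five-membered ring closes through N8, C2, C9, N7 and C5. In the product as drawn, C9-C2 gains double-bond character, C5-N7 drops from a triple to a double bond and C2-N8 drops to a single bond.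

Open questions: how high is the barrier, what is the energy between the two ends, and how far do those numbers differ from level to level? The saddle point and the minima on both sides were optimised at B3LYP-D3(BJ)/def2-SVP, and every other level here is a single point on those geometries. For the notes below, energies are given in electronic energy at B3LYP-D3(BJ)/def2-SVP in the gas phase and a barrier is counted from the reactant at its lowest located minimum, unless something else is named. The step has a barrier that comes to 1.6 kcal/mol above the reactant at its lowest located minimum, in electronic energy at B3LYP-D3(BJ)/def2-SVP in the gas phase. Between its two ends the calculation has a reaction energy that comes to -62.1 kcal/mol between the reactant and the product, each at its lowest located minimum, in electronic energy at B3LYP-D3(BJ)/def2-SVP in the gas phase.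

Next in line is M06-2X/6-31G(d). The step there has a barrier that comes to 2.1 kcal/mol above the reactant at its lowest located minimum, in electronic energy at M06-2X/6-31G(d)//B3LYP-D3(BJ)/def2-SVP in the gas phase. Its two ends come with a reaction energy that comes to -70.1 kcal/mol between the reactant and the product, each at its lowest located minimum, in electronic energy at M06-2X/6-31G(d)//B3LYP-D3(BJ)/def2-SVP in the gas phase. And the shift? Set against B3LYP-D3(BJ)/def2-SVP, M06-2X/6-31G(d)//B3LYP-D3(BJ)/def2-SVP moves the barrier, counted from the reactant at its lowest located minimum, by 0.5 kcal/mol: the two values count as about the same; both barriers are in electronic energy in the gas phase.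

Then the basis set changes: M06-2X/6-311+G(d,p). Here the step has a barrier that comes to 2.1 kcal/mol above the reactant at its lowest located minimum, in electronic energy at M06-2X/6-311+G(d,p)//B3LYP-D3(BJ)/def2-SVP in the gas phase. For the two ends the calculation has a reaction energy that comes to -68.0 kcal/mol between the reactant and the product, each at its lowest located minimum, in electronic energy at M06-2X/6-311+G(d,p)//B3LYP-D3(BJ)/def2-SVP in the gas phase. Once again the shift: set against B3LYP-D3(BJ)/def2-SVP, M06-2X/6-311+G(d,p)//B3LYP-D3(BJ)/def2-SVP moves the barrier, counted from the reactant at its lowest located minimum, by 0.5 kcal/mol: the two values count as about the same; both barriers are in electronic energy in the gas phase.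

Another functional now, PBE0-D3(BJ)/def2-SVP. The saddle point lies at a barrier that comes to 1.4 kcal/mol above the reactant at its lowest located minimum, in electronic energy at PBE0-D3(BJ)/def2-SVP//B3LYP-D3(BJ)/def2-SVP in the gas phase. The two ends stand at a reaction energy that comes to -69.6 kcal/mol between the reactant and the product, each at its lowest located minimum, in electronic energy at PBE0-D3(BJ)/def2-SVP//B3LYP-D3(BJ)/def2-SVP in the gas phase. How far off the geometry's own level is that? Set against B3LYP-D3(BJ)/def2-SVP, PBE0-D3(BJ)/def2-SVP//B3LYP-D3(BJ)/def2-SVP moves the barrier, counted from the reactant at its lowest located minimum, by 0.2 kcal/mol: the two values count as about the same; both barriers are in electronic energy in the gas phase.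

That leaves ωB97X-D/def2-TZVP and ωB97M-V/def2-TZVP. Taking them in that order, the step has a barrier that comes to 2.2 kcal/mol above the reactant at its lowest located minimum, in electronic energy at ωB97X-D/def2-TZVP//B3LYP-D3(BJ)/def2-SVP in the gas phase. Its ends come with a reaction energy that comes to -67.9 kcal/mol between the reactant and the product, each at its lowest located minimum, in electronic energy at ωB97X-D/def2-TZVP//B3LYP-D3(BJ)/def2-SVP in the gas phase. The shift for this one: set against B3LYP-D3(BJ)/def2-SVP, ωB97X-D/def2-TZVP//B3LYP-D3(BJ)/def2-SVP moves the barrier, counted from the reactant at its lowest located minimum, by 0.6 kcal/mol: the two values count as about the same; both barriers are in electronic energy in the gas phase. The last level assigns the step a barrier that comes to 1.9 kcal/mol above the reactant at its lowest located minimum, in electronic energy at ωB97M-V/def2-TZVP//B3LYP-D3(BJ)/def2-SVP in the gas phase. For the ends there is a reaction energy that comes to -69.1 kcal/mol between the reactant and the product, each at its lowest located minimum, in electronic energy at ωB97M-V/def2-TZVP//B3LYP-D3(BJ)/def2-SVP in the gas phase. One shift remains: set against B3LYP-D3(BJ)/def2-SVP, ωB97M-V/def2-TZVP//B3LYP-D3(BJ)/def2-SVP moves the barrier, counted from the reactant at its lowest located minimum, by 0.3 kcal/mol: the two values count as about the same; both barriers are in electronic energy in the gas phase.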